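`CC(C)C[C:2]1=[CH:5][C@H:3]([SiH3:7])[CH:4]=[CH:9]1`

Take the drawing as your starting point. You are looking at a five-membered carbon ring with two double bonds. The silyl group, Si7, stands on C3, and C3 also carries one hydrogen. What are its neighbours? C3 is bonded to C4 and C5, and each of these carries one hydrogen. C4 is double-bonded to C9, and C5 is double-bonded to C2. The only other substituent is an isobutyl group on C2, which is a ring atom that Si7 neither leaves nor reaches here. Now the step itself: `CC(C)C[C:2]1=[CH:5][C@H:3]([SiH3:7])[CH:4]=[CH:9]1>>CC(C)C[C:2]1=[CH:9][C@@H:4]([SiH3:7])[CH:3]=[CH:5]1`.

The step drawn here, read from left to right, is a [1,5]-sigmatropic shift of a silyl group around a cyclopentadiene ring. The two sides of this step are mirror images of one molecule, which a drawing without stereo marks does not show: the step is degenerate.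

Which bonds have to change? Compare the two sides: Si7-C4 forms and Si7-C3 breaks. In the ring, C3-C5 and C9-C2 rise to double bonds, while C4-C9 and C2-C5 drop to single bonds. That leaves you with some open questions. How long are the two silicon-carbon bonds at the saddle point? How far has the bonding changed there? And how high is the climb?

Begin with the distances. The reactant has Si7-C3 at 1.92 Å at the reactant end of the path, and the optimised saddle point has 2.16 Å for Si7-C4 and 2.15 Å for Si7-C3 at the transition state. To follow the bonding, note that the charges are IAO charges and the bond orders are of Wiberg's kind, in the IAO basis, at B3LYP-D3(BJ)/def2-SVP. The saddle point carries Si7-C4 with a bond order of 0.43 at the transition state and Si7-C3 with a bond order of 0.44. What about the ring? There the calculation has C3-C5 with a bond order of 1.34 and C4-C9 with a bond order of 1.34. The other pair of ring bonds comes out with C9-C2 with a bond order of 1.42 and C2-C5 with a bond order of 1.41. Where does this place the saddle point on the path? The two forming and breaking bonds have made 50% of their change in bond order on average, and the transition state is central.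

What happens to the charge on the two carbons that exchange Si7? The calculation starts from a charge of -0.35 e on C3 at the reactant end of the path and a charge of -0.16 e on C4. Next come a charge of -0.24 e on C3 at the transition state and a charge of -0.24 e on C4.

So how high is the climb? Unless something else is named, an energy here is an electronic energy at ωB97X-D/def2-TZVP on geometries from B3LYP-D3(BJ)/def2-SVP in the gas phase and a barrier is counted from the minimum at the reactant end of the path. For this shift the calculation gives a barrier that comes to 13.8 kcal/mol above the minimum at the reactant end of the path, in electronic energy at ωB97X-D/def2-TZVP//B3LYP-D3(BJ)/def2-SVP in the gas phase. Does a continuum medium move it? At B3LYP-D3(BJ)/def2-SVP, in electronic energy, the SMD (solvation model based on density) continuum model of acetonitrile in place of the gas phase moves the barrier, counted from the reactant at its lowest located minimum, by 0.2 kcal/mol: the two values count as about the same.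

Where does the step end? Silicon now stands on the other carbon, with Si7-C4 at 1.92 Å at the product end of the path. The computed profile closes with a reaction energy of -0.7 kcal/mol between the minima at the two ends of the path, in electronic energy at ωB97X-D/def2-TZVP//B3LYP-D3(BJ)/def2-SVP in the gas phase.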